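The bonds to make and break stand in this drawing, `C[CH2:1]C[C:4](N)=[O:9]>>C[C@H:1]1C[C@@:4]1(N)[OH:9]`: C1-C4 and O9-H1 have to be made, C1-H1 has to be broken, and C4-O9 drops to a single bond. Its class: steps of two public data sets, computed anew, in which bonds between the same elements form, break and change their order in the same pattern. The molecule on the left is butanamide, a primary amide with a straight chain of four carbons. C4 is the carbonyl carbon: it carries O9 through a double bond, the amino group and the chain. The next carbon along is an unlabelled methylene, and that methylene links C4 to C1. C1 is a methylene too, with H1, a second hydrogen and the terminal methyl group. The amide group is the one functional group in the reactant, and the rest of the chain is plain saturated carbon. The drawing holds one neutral molecule, with no acid, base or metal beside it, so this molecule reacts with itself. Of the two hydrogens on C1, H1 is the one that moves, and it ends up on O9. C1 and C4 stand one carbon apart in the chain, so a new bond between them closes a ring. At the saddle point C1, H1, O9 and C4 make up a ring of four atoms. The product is a cyclopropane, with a ring of three carbons: C1, the methylene and C4. C1 now bears the methyl group and one hydrogen, C4 bears the amino group and a new hydroxyl group, and both are drawn as stereocentres. Counted from the minimum at the reactant end of the path: electronic energies, gas phase, geometries from B3LYP-D3(BJ)/def2-SVP throughout. This step's barrier reads 84.8 kcal/mol at M06-2X/def2-TZVP and 84.4 kcal/mol at ωB97M-V/def2-TZVP, a move by -0.4 kcal/mol. That move has a median of -0.4 kcal/mol in its class (95 steps computed alike) and runs from -1.8 kcal/mol to +0.6 kcal/mol in eight of ten: this step lies inside that span. Between M06-2X/def2-TZVP and ωB97M-V/def2-TZVP the class's median move is small, -0.4 kcal/mol: on a next step of this class computed alike it is the allowance that counts: 1.4 kcal/mol around the barrier at M06-2X/def2-TZVP with the median added, as in eight of ten or more of these steps. On this step itself 84.8 kcal/mol with the median added gives 84.4 kcal/mol, 0.0 kcal/mol from the 84.4 kcal/mol at ωB97M-V/def2-TZVP: within that allowance; with nothing added the two barriers lie 0.4 kcal/mol apart; this step is one of the 95 steps counted.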